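How far does the barrier of this nitrone and imine step depend on the level of theory, for one and the same saddle point?

Start from the drawing: `C=C/[CH:2]=[N+:5](/C)[O-:3].C/[N:1]=[CH:7]/CC(F)F>>C=C[C@H:2]1[N:5](C)[O:3][C@H:7](CC(F)F)[N:1]1C`. In the left-hand molecule, C2 bears the vinyl group and is double-bonded to N5. N5 carries a methyl group and O3, with a formal plus charge on N5 and a formal minus charge on O3. In the other molecule, N1 carries a methyl group and is double-bonded to C7, and C7 bears the difluoroethyl group. Reading across to the product, two bonds form, C2-N1 and O3-C7. C2-N5 drops to a single bond, and so does N1-C7. The product is a ring of five atoms: C2, N5, O3, C7 and N1. The vinyl group stays on C2, the difluoroethyl group stays on C7, and both methyl groups stay on their nitrogens, with N5 now neutral.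

The step drawn here, read from left to right, is a 1,3-dipolar cycloaddition of a nitrone to an imine.

At the saddle point the reacting atoms form a ring of five atoms, and the arrangement is exo. That saddle point and the minima on both sides were optimised at B3LYP-D3(BJ)/def2-SVP, and every other level is a single point on those geometries. Two questions stay open. Which way does each other level shift the barrier, and by how much? And how high is the barrier at each level?

Unless something else is named, barriers are counted from the separated molecules and given in electronic energy, in the gas phase, at B3LYP-D3(BJ)/def2-SVP. Take first the two levels that differ in basis set alone. Going from B3LYP-D3(BJ)/def2-SVP to M06-2X/6-311+G(d,p)//B3LYP-D3(BJ)/def2-SVP, in electronic energy in the gas phase, raises the barrier, counted from the separated molecules, by 2.2 kcal/mol. For the second of that pair, going from B3LYP-D3(BJ)/def2-SVP to M06-2X/6-31G(d)//B3LYP-D3(BJ)/def2-SVP, in electronic energy in the gas phase, lowers the barrier, counted from the separated molecules, by 1.1 kcal/mol. Then come the remaining two levels. With the first of these, going from B3LYP-D3(BJ)/def2-SVP to ωB97M-V/def2-TZVP//B3LYP-D3(BJ)/def2-SVP, in electronic energy in the gas phase, raises the barrier, counted from the separated molecules, by 3.3 kcal/mol. For the last, going from B3LYP-D3(BJ)/def2-SVP to ωB97X-D/def2-TZVP//B3LYP-D3(BJ)/def2-SVP, in electronic energy in the gas phase, raises the barrier, counted from the separated molecules, by 7.0 kcal/mol.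

As for the heights themselves, with the saddle point and the minima on both sides kept as optimised at B3LYP-D3(BJ)/def2-SVP, the barrier in electronic energy above the separated molecules in the gas phase comes to 15.3 kcal/mol at B3LYP-D3(BJ)/def2-SVP, 17.5 kcal/mol at M06-2X/6-311+G(d,p), 14.2 kcal/mol at M06-2X/6-31G(d), 18.6 kcal/mol at ωB97M-V/def2-TZVP and 22.3 kcal/mol at ωB97X-D/def2-TZVP.

What energy separates the two sides of the step, from the two reactants to `C=C[C@H]1N(C)O[C@H](CC(F)F)N1C`? The step comes to a reaction energy of -16.7 kcal/mol at B3LYP-D3(BJ)/def2-SVP in the gas phase, in electronic energy, between the separate, relaxed molecules of the two sides. Next stands a reaction energy of -23.1 kcal/mol at M06-2X/6-311+G(d,p)//B3LYP-D3(BJ)/def2-SVP in the gas phase, in electronic energy, between the separate, relaxed molecules of the two sides. Then comes a reaction energy of -27.9 kcal/mol at M06-2X/6-31G(d)//B3LYP-D3(BJ)/def2-SVP in the gas phase, in electronic energy, between the separate, relaxed molecules of the two sides. The calculation then has a reaction energy of -22.3 kcal/mol at ωB97M-V/def2-TZVP//B3LYP-D3(BJ)/def2-SVP in the gas phase, in electronic energy, between the separate, relaxed molecules of the two sides. Finally there is a reaction energy of -17.4 kcal/mol at ωB97X-D/def2-TZVP//B3LYP-D3(BJ)/def2-SVP in the gas phase, in electronic energy, between the separate, relaxed molecules of the two sides.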